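`c1ccc(-[c:7]2nc[cH:3][n:9][n:5]2)cc1.C[C:6]#[C:1]Br`

A phenyl group on C7 and a hydrogen on C3 mark the two reacting carbons of the triazine, and bromine on C1 and a methyl group on C6 mark the two ends of the alkyne in `c1ccc(-[c:7]2nc[cH:3][n:9][n:5]2)cc1.C[C:6]#[C:1]Br>>C[c:6]1[cH:3]cn[c:7](-c2ccccc2)[c:1]1Br.[N:9]#[N:5]`. As drawn, from left to right, this step is a Diels-Alder reaction of a triazine or pyridazine with an alkyne in which dinitrogen leaves in the same kinetic step. From the saddle point the path followed at this level leads down to the aromatic ring and dinitrogen and passes the bicyclic adduct's geometry without stopping at a minimum. The triazine is a six-membered ring of three nitrogen and three carbon atoms. C7 and C3 stand opposite each other in it. N5 and N9 are bonded to each other and link C7 to C3 along one side of the ring, with N5 on C7 and N9 on C3. Along the other side, an unlabelled nitrogen on C7 and an unlabelled carbon on C3 complete the ring. The alkyne is a chain of three carbon atoms with its triple bond between C1 and C6. C7-C1 forms and joins the phenyl-bearing ring carbon to the bromine-bearing alkyne carbon. C3-C6 forms and joins the ring carbon with its hydrogen to the methyl-bearing alkyne carbon. C7-N5 breaks and N9-C3 breaks. N5 and N9 leave as the dinitrogen molecule, drawn with a triple bond between them, and the C1-C6 triple bond becomes an aromatic ring bond. The new six-membered ring is a pyridine made of C7, C1, C6, C3, the unlabelled carbon and the unlabelled nitrogen. Its bromine-bearing C1 stands next to both C7 and C6. Every structure stays as optimised in the gas phase; a solvent model changes the energy alone; all barriers rest on electronic energies from B3LYP-D3(BJ)/def2-SVP; barriers are heights above the separated molecules. From a conductor-like polarizable continuum model of acetonitrile to the SMD (solvation model based on density) continuum model of acetonitrile this step's barrier goes from 21.3 kcal/mol to 22.6 kcal/mol: the change of model shifts the barrier by +1.3 kcal/mol. With 208 steps of this class counted, the median of the shifts is +0.9 kcal/mol, and +0.4 kcal/mol to +1.4 kcal/mol is the span of eight in ten; this step belongs to those counted and lies within that span. Should a further step of the class come up, add 0.9 kcal/mol to the value in the conductor-like model of acetonitrile, and the result estimates that step's barrier in the SMD model of acetonitrile, in most cases within 0.5 kcal/mol, the farthest that the span runs from its median; that margin is on the change of model alone; at 0.5 kcal/mol the margin is over half of the median's 0.9 kcal/mol: the rule says which way the barrier shifts rather than how far. With this step's own numbers the rule reads 21.3 kcal/mol plus 0.9 kcal/mol, or 22.2 kcal/mol; in the SMD model of acetonitrile the calculation finds 22.6 kcal/mol; the gap, 0.4 kcal/mol, lies inside the margin; the barrier in the conductor-like model of acetonitrile, left as it is, lies 1.3 kcal/mol from the value computed in the SMD model of acetonitrile.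

How often such an estimate holds was counted on some computed cases of the class; for further cases it may hold less often.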